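Let us look at the reacting atoms in `C[C:9]([CH:4]=[CH2:7])=[CH2:2].C[C:8](C)=[CH:6]C(=O)C(F)(F)F>>C[C:9]1=[CH:4][CH2:7][C:8](C)(C)[C@H:6](C(=O)C(F)(F)F)[CH2:2]1`. In the first molecule C9 carries a methyl group, C4 carries one hydrogen, and C2 and C7 are methylene ends. In the second molecule C8 carries two methyl groups, and its neighbour C6 carries one hydrogen and the trifluoroacetyl group. We draw two new bonds, C7-C8 and C2-C6. C7-C4, C9-C2 and C8-C6 each drop to a single bond, and C4-C9 rises to a double bond. The transition state we are following is exo, with the trifluoroacetyl carbonyl s-cis to the C8-C6 double bond and the reacting atoms in a ring of six.

As drawn, from left to right, this step is a Diels-Alder reaction.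

What should such a pair do? From the structures alone, one would expect the trifluoromethyl ketone to lower the barrier. One would also expect the methyl group on C9 to make the diene somewhat richer. The forecaster reasoned that C8 would pay a heavy penalty on becoming quaternary. The forecaster judged that C7-C8 would be the difficult bond to form. The forecaster concluded that the barrier would come from the balance of activation against that penalty. Trading two pi bonds for two sigma bonds in a six-membered ring should release a lot of energy. The forecaster thought that the quaternary centre would give some of that back.

Now we need a convention. Unless something else is named, barriers are counted from the separated molecules and given in electronic energy, in the gas phase, at ωB97M-V/def2-TZVP//B3LYP-D3(BJ)/def2-SVP.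

We take the bare climb to the saddle point, and the calculation arrives at a barrier of 21.6 kcal/mol in electronic energy above the separated molecules at ωB97M-V/def2-TZVP//B3LYP-D3(BJ)/def2-SVP in the gas phase. The blind forecast of 26.0 kcal/mol for the barrier in electronic energy above the separated molecules at ωB97M-V/def2-TZVP//B3LYP-D3(BJ)/def2-SVP in the gas phase proved 4.4 kcal/mol too high.

Let us walk along the kinds of energy. Next in line stands a barrier of 23.4 kcal/mol in electronic energy with zero-point energy above the separated molecules at ωB97M-V/def2-TZVP//B3LYP-D3(BJ)/def2-SVP in the gas phase.

The enthalpy of activation is the enthalpy difference between the saddle point and its starting point: electronic energy plus zero-point and thermal energy plus the pressure-volume term.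

For this quantity we write down a barrier of 22.6 kcal/mol in enthalpy above the separated molecules at ωB97M-V/def2-TZVP//B3LYP-D3(BJ)/def2-SVP in the gas phase. Free energy comes next, and the harmonic treatment has a barrier of 37.0 kcal/mol in free energy (harmonic, 1 atm) above the separated molecules at ωB97M-V/def2-TZVP//B3LYP-D3(BJ)/def2-SVP in the gas phase. Treating the low modes after Grimme brings a barrier of 37.7 kcal/mol in free energy (low modes after Grimme, 1 atm) above the separated molecules at ωB97M-V/def2-TZVP//B3LYP-D3(BJ)/def2-SVP in the gas phase. The standard state is our last switch, and the harmonic treatment now shows a barrier of 35.2 kcal/mol in free energy (harmonic, 1 M) above the separated molecules at ωB97M-V/def2-TZVP//B3LYP-D3(BJ)/def2-SVP in the gas phase. With the Grimme treatment we reach a barrier of 35.8 kcal/mol in free energy (low modes after Grimme, 1 M) above the separated molecules at ωB97M-V/def2-TZVP//B3LYP-D3(BJ)/def2-SVP in the gas phase.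

Now we move the zero. The reactant end of the path is a complex of the two partners, a starting point of its own. From there the calculation has a barrier of 24.6 kcal/mol in electronic energy above the complex of the two partners at ωB97M-V/def2-TZVP//B3LYP-D3(BJ)/def2-SVP in the gas phase. The free-energy counterpart is a barrier of 27.5 kcal/mol in free energy (low modes after Grimme, 1 M) above the complex of the two partners at ωB97M-V/def2-TZVP//B3LYP-D3(BJ)/def2-SVP in the gas phase.

We end on where the step leads. The two sides show a -42.3 kcal/mol reaction energy in electronic energy between the separate, relaxed molecules of the two sides at ωB97M-V/def2-TZVP//B3LYP-D3(BJ)/def2-SVP in the gas phase. The blind forecast of -32.0 kcal/mol for the reaction energy in electronic energy between the separate, relaxed molecules of the two sides at ωB97M-V/def2-TZVP//B3LYP-D3(BJ)/def2-SVP in the gas phase proved 10.3 kcal/mol too high. The path has a -38.1 kcal/mol reaction energy in electronic energy between the minima at the two ends of the path at ωB97M-V/def2-TZVP//B3LYP-D3(BJ)/def2-SVP in the gas phase. We also note a -33.5 kcal/mol reaction energy in electronic energy between the minima at the two ends of the path at B3LYP-D3(BJ)/def2-SVP in the gas phase.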